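`c1ccc([C:2]#[N+:4][CH2-:9])cc1.C[N:6]=[CH2:8]`

Let us start with what you can read off the drawing. In the first partner, a phenyl ring sits on C2, and C2 is joined to N4. N4 carries a formal plus charge and bears the methylene end C9, which carries a formal minus charge. In the second partner, a methyl group sits on N6, and N6 is double-bonded to the methylene carbon C8. Here is the step as drawn: `c1ccc([C:2]#[N+:4][CH2-:9])cc1.C[N:6]=[CH2:8]>>C[N:6]1[CH2:9][N:4]=[C:2](c2ccccc2)[CH2:8]1`. The step drawn here, read from left to right, is a 1,3-dipolar cycloaddition of a nitrile ylide to an imine.

Which bonds must change? C2-C8 forms and C9-N6 forms, so two new bonds close a ring, while C2-N4 drops from a triple to a double bond and C8-N6 drops to a single bond. The product is a five-membered ring. The phenyl group stays on C2, and the methyl group stays on N6.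

So what do you want to know? How high is the barrier of this step? Counted from where? And how far does the number move when you change the method on the same structures?

Here is the convention for the energies: unless something else is named, an energy here is an electronic energy at ωB97M-V/def2-TZVP on geometries from B3LYP-D3(BJ)/def2-SVP in the gas phase, and a barrier is counted from the separated molecules. For the saddle point of this step, the calculation gives a barrier in electronic energy above the separated molecules at ωB97M-V/def2-TZVP//B3LYP-D3(BJ)/def2-SVP in the gas phase that comes to 5.0 kcal/mol.

From where else can you count? The two partners can also meet in a complex, and that gives you a second starting point. Here the same saddle point comes with a barrier in electronic energy above the complex of the two partners at ωB97M-V/def2-TZVP//B3LYP-D3(BJ)/def2-SVP in the gas phase that comes to 10.2 kcal/mol. How far apart do the two zeros lie? Counted from the complex of the two partners the barrier in electronic energy at B3LYP-D3(BJ)/def2-SVP in the gas phase is 6.7 kcal/mol higher than counted from the separated molecules. The depth of the complex is no sharp number here: in a double-zeta basis close partners borrow each other's basis functions, and that lowers both the complex and the transition state by a few kcal/mol against the separated molecules.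

Now keep the structures and change the method. What do you get? Keeping the structures of the saddle point and of the minima on both sides as B3LYP-D3(BJ)/def2-SVP gave them, the barrier in electronic energy above the separated molecules in the gas phase is 2.4 kcal/mol at B3LYP-D3(BJ)/def2-SVP, 4.6 kcal/mol at M06-2X/6-311+G(d,p), 5.4 kcal/mol at M06-2X/def2-TZVP, 5.0 kcal/mol at ωB97X-D/6-311+G(d,p) and 5.0 kcal/mol at ωB97M-V/def2-TZVP. What does each shift come to against the level of the geometries? In electronic energy in the gas phase, the change from B3LYP-D3(BJ)/def2-SVP to M06-2X/6-311+G(d,p)//B3LYP-D3(BJ)/def2-SVP raises the barrier, counted from the separated molecules, by 2.2 kcal/mol. Next, in electronic energy in the gas phase, the change from B3LYP-D3(BJ)/def2-SVP to M06-2X/def2-TZVP//B3LYP-D3(BJ)/def2-SVP raises the barrier, counted from the separated molecules, by 3.0 kcal/mol. Then, in electronic energy in the gas phase, the change from B3LYP-D3(BJ)/def2-SVP to ωB97X-D/6-311+G(d,p)//B3LYP-D3(BJ)/def2-SVP raises the barrier, counted from the separated molecules, by 2.6 kcal/mol.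

Where does the step lead, once the ring is closed? The path has a reaction energy of -58.1 kcal/mol in electronic energy between the minima at the two ends of the path at B3LYP-D3(BJ)/def2-SVP in the gas phase. The step has a reaction energy of -64.5 kcal/mol in electronic energy between the minima at the two ends of the path at ωB97M-V/def2-TZVP//B3LYP-D3(BJ)/def2-SVP in the gas phase.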